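`[N-:4]=[N+:1]=[O:8].CC(=O)OC[C:5]1=[CH:6]CCCC1`

What sits at the reacting atoms? In the alkene, C5 carries a methylene arm bearing the ester group and is part of the six-membered ring, while C6 carries one hydrogen. The other partner is a chain of three atoms, with N4 at one end, N1 in the centre and O8 at the other end. The reaction as drawn is `[N-:4]=[N+:1]=[O:8].CC(=O)OC[C:5]1=[CH:6]CCCC1>>CC(=O)OC[C@:5]12CCCC[C@H:6]1[O:8][N:1]=[N:4]2`.

The step drawn here, read from left to right, is a 1,3-dipolar cycloaddition of nitrous oxide to an alkene.

Which bonds change? The new bonds O8-C6 and N4-C5 form, closing a five-membered ring on the six-membered one. C6-C5 drops to a single bond, and so does O8-N1.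

How high should the barrier be? One would expect a poor dipole here, since breaking up its stabilised pi system should cost a lot. The forecaster reasoned that the new single bonds to carbon would be only moderately strong. The alkyl substitution should lower the barrier a little, while the ring and the extra substituent should get in the way of the approach. The ester group one carbon removed should blunt the alkyl effect slightly by induction.

What should the step release? The forecaster reasoned that trading two pi bonds for two sigma bonds would make the step downhill. It expected only a moderate gain, since the dipole would give up its stabilisation and the new ring would carry some eclipsing at the quaternary centre.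

How high is the saddle point? Energies are given in electronic energy at ωB97M-V/def2-TZVP//B3LYP-D3(BJ)/def2-SVP in the gas phase and a barrier is counted from the separated molecules, unless something else is named. The calculation gives a barrier of 29.2 kcal/mol above the separated molecules, in electronic energy at ωB97M-V/def2-TZVP//B3LYP-D3(BJ)/def2-SVP in the gas phase. The blind forecast of 27.0 kcal/mol for the barrier in electronic energy above the separated molecules at ωB97M-V/def2-TZVP//B3LYP-D3(BJ)/def2-SVP in the gas phase was 2.2 kcal/mol too low.

What happens to that number as the kind of energy changes? Zero-point energy brings a barrier of 30.1 kcal/mol above the separated molecules, in electronic energy with zero-point energy at ωB97M-V/def2-TZVP//B3LYP-D3(BJ)/def2-SVP in the gas phase. Enthalpy gives a barrier of 29.4 kcal/mol above the separated molecules, in enthalpy at ωB97M-V/def2-TZVP//B3LYP-D3(BJ)/def2-SVP in the gas phase.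

The free energy of activation is the free-energy difference between the saddle point and the separated molecules at a chosen temperature and standard state. The harmonic treatment yields a barrier of 41.4 kcal/mol above the separated molecules, in free energy (harmonic, 1 atm) at ωB97M-V/def2-TZVP//B3LYP-D3(BJ)/def2-SVP in the gas phase. Treating the low modes after Grimme yields a barrier of 41.6 kcal/mol above the separated molecules, in free energy (low modes after Grimme, 1 atm) at ωB97M-V/def2-TZVP//B3LYP-D3(BJ)/def2-SVP in the gas phase. The last choice is the standard state, where the harmonic treatment stands at a barrier of 39.5 kcal/mol above the separated molecules, in free energy (harmonic, 1 M) at ωB97M-V/def2-TZVP//B3LYP-D3(BJ)/def2-SVP in the gas phase. Its counterpart with the Grimme low modes is a barrier of 39.7 kcal/mol above the separated molecules, in free energy (low modes after Grimme, 1 M) at ωB97M-V/def2-TZVP//B3LYP-D3(BJ)/def2-SVP in the gas phase.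

Where does the step lead? The path ends with a reaction energy that comes to -8.5 kcal/mol between the minima at the two ends of the path, in electronic energy at ωB97M-V/def2-TZVP//B3LYP-D3(BJ)/def2-SVP in the gas phase. The geometry method has a reaction energy that comes to -2.5 kcal/mol between the minima at the two ends of the path, in electronic energy at B3LYP-D3(BJ)/def2-SVP in the gas phase. The step also has a reaction energy that comes to -13.2 kcal/mol between the separate, relaxed molecules of the two sides, in electronic energy at ωB97M-V/def2-TZVP//B3LYP-D3(BJ)/def2-SVP in the gas phase. The blind forecast of -15.0 kcal/mol for the reaction energy in electronic energy between the separate, relaxed molecules of the two sides at ωB97M-V/def2-TZVP//B3LYP-D3(BJ)/def2-SVP in the gas phase was 1.8 kcal/mol too low, which counts as a hit.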